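`c1ccc([C:8]#[N+:1][S-:2])cc1.C[C:6]#[C:4]c1ccoc1`

On the left, C8 carries a phenyl group and is triply bonded to N1, and N1 carries the terminal S2; N1 bears the formal positive charge and S2 the negative one. In the alkyne, C6 carries a methyl group and C4 a furan ring. The reaction as drawn is `c1ccc([C:8]#[N+:1][S-:2])cc1.C[C:6]#[C:4]c1ccoc1>>C[c:6]1[c:8](-c2ccccc2)[n:1][s:2][c:4]1-c1ccoc1`. Two new bonds form, C8-C6 and S2-C4. The product holds a five-membered ring with nitrogen and sulfur side by side.

As drawn, from left to right, this step is a 1,3-dipolar cycloaddition of a nitrile sulfide to an alkyne.

The forecaster reasoned that the phenyl group on C8 would delocalize the dipole and slightly lower its reactivity. It expected the furan ring on C4 to give up part of its conjugation as the alkyne bends. An internal alkyne should react more slowly than a terminal one. The forecaster thought that the small distortion costs of a reactive dipole would offset this in part. For the energy of the whole step, the forecaster reasoned that a poorly stabilized dipole would be consumed. It expected two sigma bonds to replace a carbon-carbon pi bond and a carbon-nitrogen pi component. The forecaster judged that weaker bonds to sulfur would trim the release somewhat, but that forming the new aromatic ring would outweigh this.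

For what follows, the level is ωB97M-V/def2-TZVP//B3LYP-D3(BJ)/def2-SVP in the gas phase, the energies are given in electronic energy and a barrier is counted from the separated molecules, unless something else is named. The calculation finds a barrier of 15.1 kcal/mol in electronic energy above the separated molecules at ωB97M-V/def2-TZVP//B3LYP-D3(BJ)/def2-SVP in the gas phase. The blind forecast of 18.0 kcal/mol for the barrier in electronic energy above the separated molecules at ωB97M-V/def2-TZVP//B3LYP-D3(BJ)/def2-SVP in the gas phase lies 2.9 kcal/mol over the calculated value.

Zero-point energy is the vibrational energy that a molecule keeps even at absolute zero. With that term in place, the calculation has a barrier of 15.6 kcal/mol in electronic energy with zero-point energy above the separated molecules at ωB97M-V/def2-TZVP//B3LYP-D3(BJ)/def2-SVP in the gas phase. Enthalpy comes next, with a barrier of 15.4 kcal/mol in enthalpy above the separated molecules at ωB97M-V/def2-TZVP//B3LYP-D3(BJ)/def2-SVP in the gas phase. The free-energy count brings a barrier of 27.6 kcal/mol in free energy (harmonic, 1 atm) above the separated molecules at ωB97M-V/def2-TZVP//B3LYP-D3(BJ)/def2-SVP in the gas phase. At B3LYP-D3(BJ)/def2-SVP in the gas phase, free energy (harmonic, 1 atm) in place of electronic energy raises the barrier, counted from the separated molecules, by 12.5 kcal/mol. The treatment of low modes brings a barrier of 29.0 kcal/mol in free energy (low modes after Grimme, 1 atm) above the separated molecules at ωB97M-V/def2-TZVP//B3LYP-D3(BJ)/def2-SVP in the gas phase. The change of standard state leaves a barrier of 25.7 kcal/mol in free energy (harmonic, 1 M) above the separated molecules at ωB97M-V/def2-TZVP//B3LYP-D3(BJ)/def2-SVP in the gas phase and a barrier of 27.1 kcal/mol in free energy (low modes after Grimme, 1 M) above the separated molecules at ωB97M-V/def2-TZVP//B3LYP-D3(BJ)/def2-SVP in the gas phase.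

The reactant end of the path is a minimum of its own, the complex of the two partners. From that complex the climb comes out as a barrier of 22.5 kcal/mol in electronic energy above the complex of the two partners at ωB97M-V/def2-TZVP//B3LYP-D3(BJ)/def2-SVP in the gas phase. The same climb in free energy comes out as a barrier of 25.7 kcal/mol in free energy (harmonic, 1 atm) above the complex of the two partners at ωB97M-V/def2-TZVP//B3LYP-D3(BJ)/def2-SVP in the gas phase. Counted from the complex of the two partners the barrier in electronic energy at B3LYP-D3(BJ)/def2-SVP in the gas phase is 9.0 kcal/mol higher than counted from the separated molecules. One caution: in a basis of this size each partner borrows the other's basis functions once the two are close, which lowers the complex and the transition state by a few kcal/mol against the separated molecules (basis-set superposition).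

The step delivers a -64.1 kcal/mol reaction energy in electronic energy between the minima at the two ends of the path at B3LYP-D3(BJ)/def2-SVP in the gas phase. The same path shows a -73.5 kcal/mol reaction energy in electronic energy between the minima at the two ends of the path at ωB97M-V/def2-TZVP//B3LYP-D3(BJ)/def2-SVP in the gas phase. The separated sides show a -82.4 kcal/mol reaction energy in electronic energy between the separate, relaxed molecules of the two sides at ωB97M-V/def2-TZVP//B3LYP-D3(BJ)/def2-SVP in the gas phase. The blind forecast of -66.0 kcal/mol for the reaction energy in electronic energy between the separate, relaxed molecules of the two sides at ωB97M-V/def2-TZVP//B3LYP-D3(BJ)/def2-SVP in the gas phase lies 16.4 kcal/mol over the calculated value.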